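Which bonds have to be made and broken in `COc1cccc([C@@H:9]([CH:2]=[CH2:6])[O:7][C:5](C(F)(F)F)=[NH:4])c1>>COc1cccc(/[CH:9]=[CH:2]/[CH2:6][NH:4][C:5](C(F)(F)F)=[O:7])c1`? N4-C6 has to form and O7-C9 has to break. The drawn structures ask for four further changes: C5-O7 rises to a double bond, N4-C5 drops to a single bond, C9-C2 rises to a double bond and C2-C6 drops to a single bond.

As drawn, from left to right, this step is a [3,3]-sigmatropic rearrangement of an allylic imidate to an amide (the Overman type).

What must a sceptic know before trusting any barrier for this step? To begin with, the geometries on which it rests. The saddle point and the minima on both sides were optimised at B3LYP-D3(BJ)/def2-SVP, and at the saddle point the reacting atoms form a ring of six atoms, in a chair. Every other level in this account is a single point on those same geometries. That leaves three open questions. What does the dispersion term do to the barrier? What does a change of level do to it? And how high is the barrier itself at each level?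

Here the level is B3LYP-D3(BJ)/def2-SVP in the gas phase, energies are told in electronic energy and a barrier is measured from the reactant at its lowest located minimum, save where something else is named.

Take the dispersion term to begin with. In the calculation, at B3LYP-D3(BJ)/def2-SVP, in electronic energy, the D3(BJ) dispersion term lowers the barrier, counted from the reactant at its lowest located minimum, by 1.7 kcal/mol. What of the change of level? Going from B3LYP-D3(BJ)/def2-SVP to M06-2X/def2-TZVP//B3LYP-D3(BJ)/def2-SVP, in electronic energy in the gas phase, raises the barrier, counted from the reactant at its lowest located minimum, by 7.5 kcal/mol.

Those are differences, and the sceptic still wants the barriers themselves. The path to the saddle point carries, in the calculation, a 27.7 kcal/mol barrier at B3LYP-D3(BJ)/def2-SVP in the gas phase, in electronic energy, above the reactant at its lowest located minimum. The same saddle point stands behind a 29.4 kcal/mol barrier at B3LYP/def2-SVP//B3LYP-D3(BJ)/def2-SVP in the gas phase, in electronic energy, above the reactant at its lowest located minimum. The third figure for it is a 35.2 kcal/mol barrier at M06-2X/def2-TZVP//B3LYP-D3(BJ)/def2-SVP in the gas phase, in electronic energy, above the reactant at its lowest located minimum.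

One thing remains to be asked: where does the product stand relative to the reactant? The calculation assigns this step a reaction energy of -22.0 kcal/mol at B3LYP-D3(BJ)/def2-SVP in the gas phase, in electronic energy, between the reactant and the product, each at its lowest located minimum. The same pair of minima carries a reaction energy of -23.6 kcal/mol at B3LYP/def2-SVP//B3LYP-D3(BJ)/def2-SVP in the gas phase, in electronic energy, between the reactant and the product, each at its lowest located minimum. The third figure for the pair is a reaction energy of -18.2 kcal/mol at M06-2X/def2-TZVP//B3LYP-D3(BJ)/def2-SVP in the gas phase, in electronic energy, between the reactant and the product, each at its lowest located minimum.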